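`CO[c:9]1o[cH:5][cH:4][cH:6]1.C/[N:3]=[CH:8]/c1ccoc1`

What is the barrier of this step, and how many numbers can rightly carry that name? The ring of atoms in which the bonds change has six members, C9, C6, C4, C5, C8 and N3, in the reaction `CO[c:9]1o[cH:5][cH:4][cH:6]1.C/[N:3]=[CH:8]/c1ccoc1>>CO[C@:9]12O[C@H:5]([CH:4]=[CH:6]1)[C@@H:8](c1ccoc1)[N:3]2C`. The step drawn here, read from left to right, is a hetero-Diels-Alder reaction of a diene with a heterodienophile. The transition state is exo. Two bonds form, C5-C8 and C9-N3. C8-N3, C6-C9 and C5-C4 each drop to a single bond, and C4-C6 rises to a double bond. How high is the saddle point? How far does its height move with the kind of energy, with the level of theory and with the medium? Where does the step lead?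

Unless something else is named, barriers are counted from the separated molecules and given in electronic energy, in the gas phase, at ωB97M-V/def2-TZVP//B3LYP-D3(BJ)/def2-SVP. On that convention the calculation gives a barrier that comes to 22.7 kcal/mol in electronic energy above the separated molecules at ωB97M-V/def2-TZVP//B3LYP-D3(BJ)/def2-SVP in the gas phase. Zero-point energy brings a barrier that comes to 23.7 kcal/mol in electronic energy with zero-point energy above the separated molecules at ωB97M-V/def2-TZVP//B3LYP-D3(BJ)/def2-SVP in the gas phase. Enthalpy comes next, with a barrier that comes to 23.0 kcal/mol in enthalpy above the separated molecules at ωB97M-V/def2-TZVP//B3LYP-D3(BJ)/def2-SVP in the gas phase. As a direct comparison of the two kinds, going from electronic energy to enthalpy at B3LYP-D3(BJ)/def2-SVP in the gas phase moves the barrier, counted from the separated molecules, by 0.3 kcal/mol: the two values count as about the same.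

Free energy gives a barrier that comes to 37.3 kcal/mol in free energy (harmonic, 1 atm) above the separated molecules at ωB97M-V/def2-TZVP//B3LYP-D3(BJ)/def2-SVP in the gas phase. The matching comparison runs as follows: going from electronic energy to free energy (harmonic, 1 atm) at B3LYP-D3(BJ)/def2-SVP in the gas phase raises the barrier, counted from the separated molecules, by 14.6 kcal/mol.

The treatment of low modes after Grimme gives each vibration an entropy between that of a harmonic oscillator and that of a free rotor, closer to the rotor the softer the vibration, while zero-point energy and enthalpy stay harmonic. This treatment yields a barrier that comes to 38.0 kcal/mol in free energy (low modes after Grimme, 1 atm) above the separated molecules at ωB97M-V/def2-TZVP//B3LYP-D3(BJ)/def2-SVP in the gas phase. In the same comparison, going from electronic energy to free energy (low modes after Grimme, 1 atm) at B3LYP-D3(BJ)/def2-SVP in the gas phase raises the barrier, counted from the separated molecules, by 15.3 kcal/mol.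

What does the standard state do? The change of standard state brings a barrier that comes to 35.4 kcal/mol in free energy (harmonic, 1 M) above the separated molecules at ωB97M-V/def2-TZVP//B3LYP-D3(BJ)/def2-SVP in the gas phase and a barrier that comes to 36.1 kcal/mol in free energy (low modes after Grimme, 1 M) above the separated molecules at ωB97M-V/def2-TZVP//B3LYP-D3(BJ)/def2-SVP in the gas phase. For the harmonic treatment, going from electronic energy to free energy (harmonic, 1 M) at B3LYP-D3(BJ)/def2-SVP in the gas phase raises the barrier, counted from the separated molecules, by 12.7 kcal/mol. For the low modes after Grimme, going from electronic energy to free energy (low modes after Grimme, 1 M) at B3LYP-D3(BJ)/def2-SVP in the gas phase raises the barrier, counted from the separated molecules, by 13.4 kcal/mol.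

What do other levels of theory give on the same geometries? Keeping the structures of the saddle point and of the minima on both sides as B3LYP-D3(BJ)/def2-SVP gave them, the barrier in electronic energy above the separated molecules in the gas phase is 19.9 kcal/mol at B3LYP-D3(BJ)/def2-SVP, 20.8 kcal/mol at M06-2X/6-311+G(d,p), 19.3 kcal/mol at M06-2X/6-31G(d), 23.8 kcal/mol at M06-2X/def2-TZVP and 22.7 kcal/mol at ωB97M-V/def2-TZVP. Taking the levels one at a time, in electronic energy in the gas phase, the change from B3LYP-D3(BJ)/def2-SVP to M06-2X/6-31G(d)//B3LYP-D3(BJ)/def2-SVP moves the barrier, counted from the separated molecules, by 0.6 kcal/mol: the two values count as about the same. Next, in electronic energy in the gas phase, the change from B3LYP-D3(BJ)/def2-SVP to M06-2X/6-311+G(d,p)//B3LYP-D3(BJ)/def2-SVP moves the barrier, counted from the separated molecules, by 0.9 kcal/mol: the two values count as about the same. Then, in electronic energy in the gas phase, the change from B3LYP-D3(BJ)/def2-SVP to M06-2X/def2-TZVP//B3LYP-D3(BJ)/def2-SVP raises the barrier, counted from the separated molecules, by 3.9 kcal/mol.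

The continuum models come last. The barrier, counted from the separated molecules, rises by 1.6 kcal/mol on the way from the gas phase into a conductor-like polarizable continuum model of toluene, at B3LYP-D3(BJ)/def2-SVP, in electronic energy, and the barrier, counted from the separated molecules, rises by 1.4 kcal/mol on the way from the gas phase into the SMD (solvation model based on density) continuum model of toluene, at B3LYP-D3(BJ)/def2-SVP, in electronic energy. For the second solvent, the barrier, counted from the separated molecules, rises by 2.9 kcal/mol on the way from the gas phase into a conductor-like polarizable continuum model of acetonitrile, at B3LYP-D3(BJ)/def2-SVP, in electronic energy, and the barrier, counted from the separated molecules, rises by 2.6 kcal/mol on the way from the gas phase into the SMD (solvation model based on density) continuum model of acetonitrile, at B3LYP-D3(BJ)/def2-SVP, in electronic energy.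

The step closes with a reaction energy that comes to 4.4 kcal/mol in electronic energy between the minima at the two ends of the path at B3LYP-D3(BJ)/def2-SVP in the gas phase. The calculation also gives a reaction energy that comes to -3.2 kcal/mol in electronic energy between the minima at the two ends of the path at ωB97M-V/def2-TZVP//B3LYP-D3(BJ)/def2-SVP in the gas phase.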